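Groups at the reacting atoms, straight off the drawing: in `CC(=O)/[CH:6]=[N+:2](/C)[O-:4]` an acetyl group sits on C6 and a methyl group on N2, and in `FC(F)(F)C(F)(F)[CH:1]=[CH2:8]` a pentafluoroethyl group sits on C1, with C8 as a methylene end. The product side is `CC(=O)[C@H:6]1[N:2](C)[O:4][C@H:1](C(F)(F)C(F)(F)F)[CH2:8]1`. The step drawn here, read from left to right, is a 1,3-dipolar cycloaddition of a nitrone to an alkene. The first molecule's reacting part is the chain C6, N2, O4: C6 and N2 share a double bond, N2 bears a formal positive charge and O4 a formal negative one. The second molecule is a neutral alkene, with its double bond between C1 and C8. The product side holds one molecule, a ring of five atoms. Two bonds are new there. C6-C8 forms, joining the carbon with the acetyl group to the methylene end of the alkene. O4-C1 forms, joining the nitrone oxygen to the carbon with the pentafluoroethyl group. C6-N2 drops to a single bond, and C8-C1 drops to a single bond. N2 and O4 carry no formal charge on the product side. C6 and C1 are drawn as stereocentres there, each with its configuration fixed in the drawing and each with one hydrogen. The class is one in which two molecules become one; everything here is at B3LYP-D3(BJ)/def2-SVP in the gas phase, the geometries and harmonic frequencies too; both reaction energies are taken between the separate, relaxed molecules of the two sides, the reactant side's energy being taken off the product side's; each species counts as an ideal gas at 1 atm, 298.15 K. This step's reaction energy: -30.4 kcal/mol in electronic energy, -13.2 kcal/mol in free energy; the correction is +17.2 kcal/mol. Two molecules end as one, so free motion has turned into vibration: the entropy term alone comes to +14.4 kcal/mol; zero-point energy and thermal enthalpy make up the other +2.8 kcal/mol of the correction. For the 22,021 computed steps of whatever class in which two molecules become one, the largest with 28 non-hydrogen atoms, the corrections centre on a median of +18.1 kcal/mol, with four in five between +16.1 kcal/mol and +19.7 kcal/mol; for a step whose class is not counted, that gives: electronic reaction energy plus 18.1 kcal/mol, margin 2.0 kcal/mol. That margin comes from the classes counted, most of them cycloadditions, and does not hold for every class: many steps that join two molecules add only about 15 kcal/mol. Narrowed to this class (493 counted steps) the median correction is +17.5 kcal/mol and four in five fall between +16.6 kcal/mol and +18.5 kcal/mol; the step told here stands inside that range. Knowing the class sharpens the estimate: add 17.5 kcal/mol to the electronic reaction energy of a further step to reach the one in free energy, margin 1.0 kcal/mol, as far as that range reaches from the median; neither margin says how accurate a reaction energy is at this level: each measures the spread of the correction. The coarser rule, worked on this step, gives -12.3 kcal/mol where the calculation has -13.2 kcal/mol: 0.9 kcal/mol apart, inside the coarser rule's margin of 2.0 kcal/mol. The class's rule, worked likewise: -30.4 kcal/mol plus 17.5 kcal/mol gives -12.9 kcal/mol, 0.3 kcal/mol from the computed -13.2 kcal/mol, inside the class's margin of 1.0 kcal/mol; on this step the class's rule is the closer of the two.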